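What can anybody see before a calculation has been run? The structures and the bonds that must change, and that is all; a length, a charge or an energy stays out of sight, and each of those has to be earned. The step is `C/[N:2]=[N+:9](\C)[N-:3]C(=O)CC#N.C[C:7]#[CH:8]>>C[N:2]1[N:9](C)[N:3](C(=O)CC#N)[C:7](C)=[CH:8]1`. As drawn, from left to right, this step is a 1,3-dipolar cycloaddition of an azimine to an alkyne. Partner A is `C/[N:2]=[N+:9](\C)[N-:3]C(=O)CC#N`, which bears N2, N3 and N9, and partner B is `[CH:8]#[C:7]C`, which bears C7 and C8.

What can be read off the drawing? In partner A the three nitrogens stand in a chain with N9 at its centre. N9 has a methyl group and a formal positive charge. N2 at one end has a methyl group, and N3 at the other end has a formal negative charge and the acyl group with its cyano end. In partner B, C7 has the methyl group and C8 has a hydrogen. Two bonds form, N2-C8 and N3-C7, and they close a ring of five atoms: N2, N9, N3, C7 and C8. N2-N9 drops to a single bond, and the triple bond between C7 and C8 is drawn as a double bond in the product.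

The forecaster thought that azimines should be reactive dipoles. It reasoned that the acyl group on the dipole and the unactivated alkyne should temper that reactivity. It guessed a figure for the barrier above the complex of the two partners. The forecaster reasoned that the acyl group on N3 and the methyl group on C7 should hold N3-C7 back. It expected N2-C8 to be the shorter of the two new bonds and N3-C7 clearly the longer. The forecaster pictured a saddle point in the middle of the path.

Each of these claims needs its own test, and the test begins with the question of whether there is one saddle point to talk about. The optimised structure has a single imaginary frequency of 388i cm-1, and along the path the bonds change in one stage.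

So how long is the new bond at the methylated end of the dipole? The calculation finds N2-C8 at 2.05 Å at the transition state. The forecast of 2.15 Å for N2-C8 came out 0.10 Å too long, which counts as a hit.

The acylated end comes next, with N3-C7 at 2.26 Å in the same structure. The forecast of 2.35 Å for N3-C7 came out 0.09 Å too long, which counts as a hit.

A length at the saddle point means little without the length it is heading for. In the finished ring the path ends with N2-C8 at 1.41 Å at the product end of the path and N3-C7 at 1.45 Å.

What do the bonds themselves show at the saddle point? For that question, the charges are IAO charges and the bond orders are of Wiberg's kind, in the IAO basis, at B3LYP-D3(BJ)/def2-SVP. The two new contacts carry a bond order of 0.39 for N2-C8 at the transition state and a bond order of 0.26 for N3-C7. The old framework of the two partners still has a bond order of 1.32 for N2-N9, a bond order of 1.22 for N9-N3 and a bond order of 2.45 for C8-C7.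

How far has each new bond come on its way? N2-C8 stands at 35% of its change in bond order, and N3-C7 stands at 27% of its change in bond order. On average the two forming bonds stand at 31% of their change in bond order, with a synchronicity of 0.86 at the transition state. The motion across the saddle point can be asked the same thing: N2-C8 makes up 53% of the stretching of the two forming bonds in the imaginary mode, and N3-C7 makes up 47% of the stretching of the two forming bonds in the imaginary mode.

Where on the path does all this place the structure? The blind forecast that the transition state would be central does not hold: the saddle point is early.

Has any charge crossed between the partners at this point? Partner B has given up 0.05 e of charge at the transition state, and partner A has taken up 0.05 e of charge at the transition state. Which pair of frontier orbitals lies closer? The gap from the HOMO of partner B to the LUMO of partner A at B3LYP-D3(BJ)/def2-SVP, 5.1 eV, is smaller than the gap from the HOMO of partner A to the LUMO of partner B at B3LYP-D3(BJ)/def2-SVP, 8.2 eV.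

That leaves the energies, and no energy means anything until its reference is named: barriers are counted from the complex of the two partners; unless something else is named they are given in electronic energy, in the gas phase, at B3LYP-D3(BJ)/def2-TZVP//B3LYP-D3(BJ)/def2-SVP. What does it cost to bring each partner into its saddle-point shape? The electronic distortion energy of partner A at B3LYP-D3(BJ)/def2-SVP in the gas phase, 10.9 kcal/mol, and that of partner B, 10.2 kcal/mol, are about the same. Opposite that cost stands an electronic interaction energy of -15.4 kcal/mol between the two distorted partners at the transition state at B3LYP-D3(BJ)/def2-SVP in the gas phase.

Two more numbers frame the climb. Over the whole path the step has a -42.2 kcal/mol reaction energy in electronic energy between the minima at the two ends of the path at B3LYP-D3(BJ)/def2-TZVP//B3LYP-D3(BJ)/def2-SVP in the gas phase. Counted from the separated molecules, the climb comes out as a 5.8 kcal/mol barrier in electronic energy above the separated molecules at B3LYP-D3(BJ)/def2-SVP in the gas phase.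

And the height above the complex, the one that was asked about at the outset? The calculation gives a 16.4 kcal/mol barrier in electronic energy above the complex of the two partners at B3LYP-D3(BJ)/def2-TZVP//B3LYP-D3(BJ)/def2-SVP in the gas phase. The blind forecast of 17.0 kcal/mol for the barrier in electronic energy above the complex of the two partners at B3LYP-D3(BJ)/def2-TZVP//B3LYP-D3(BJ)/def2-SVP in the gas phase came out 0.6 kcal/mol too high, which counts as a hit.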